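`C[C:4](O)=[O:2].[H]/N=[CH:7]/C>>[H]/N=[C:7](/C)[O:2][C@H:4](C)O` is the first reaction. `C[C:6](N)=[O:1].C/[N:9]=[N:8]/N>>C[N:9]1[N:8](N)[O:1][C:6]1(C)N` is the second reaction. Between acetic acid adding across ethanimine with a hydrogen shifted from one carbon to the other, and acetamide closing a small ring with a methyl-capped chain of three nitrogens, which reaction has the higher barrier, and how far apart do the two stand in free energy?

Start with the first reaction and read it the way you read any scheme: find what is on each partner, then find what has moved. Acetic acid carries a methyl group and a hydroxyl group on its carbonyl carbon, C4, and O2 is the carbonyl oxygen. Ethanimine is an imine: its carbon, C7, bears a methyl group and the hydrogen H7, and a double bond joins C7 to a nitrogen that carries a hydrogen of its own. O2-C7 forms and ties the carbonyl oxygen of the acid to the imine carbon. C4-H7 forms as well, and C7-H7 breaks: H7 leaves the imine carbon and ends on the carbon that used to be the carbonyl carbon. C4-O2 drops to a single bond. Look at what stays put: the hydroxyl group stays on C4, both methyl groups stay where they were, and the carbon-nitrogen double bond of the imine is still there in the product, with its hydrogen on nitrogen. What is new at the end is an oxygen bridge: O2 now links C4 to C7, and C4 holds four different groups, namely a methyl group, the hydroxyl group, the former H7 and O2. The reacting atoms C4, O2, C7 and H7 form a ring of four atoms at the transition state.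

Now the second reaction. Acetamide carries a methyl group and an amino group on its carbonyl carbon, C6, and O1 is the carbonyl oxygen. Its partner is a chain of three nitrogens: N9 bears a methyl group, a double bond joins N9 to N8, and N8 bears an amino group. N9-C6 forms, and N8-O1 forms: each end of the carbonyl group picks up one nitrogen of the double bond. C6-O1 drops to a single bond, and N8-N9 drops to a single bond. Every hydrogen in this drawing sits on a methyl group or an amino group, and each stays where it is. The product is a ring of four atoms, C6, O1, N8 and N9, and the methyl and amino groups ride along on the atoms that held them at the start. At the transition state the reacting atoms likewise form a ring of four atoms.

Put the two schemes next to each other and some things line up. Each has a carbonyl group on a carbon bearing a methyl group, each carbonyl group ends up with a single bond between its carbon and its oxygen, and in each scheme two bonds form. The differences start with the partners: an imine in the first reaction, a chain of nitrogens in the second. The first reaction ends in an open chain with its carbon-nitrogen double bond in place; the second reaction ends in a ring with its nitrogen-nitrogen double bond gone. The acid brings a hydroxyl group, the amide an amino group. Set side by side, in the first reaction a hydrogen is among the atoms whose bonds form or break, in the second reaction none is; both start from two molecules and end as one; the two are paired because their electronic barriers lie within 5.0 kcal/mol, their heavy atoms within three, they share no molecule and are not of one class.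

All barriers here stand at ωB97M-V/def2-TZVP on geometries from B3LYP-D3(BJ)/def2-SVP in the gas phase; each barrier is counted from the separated molecules. Zero-point and thermal terms come from a frequency calculation at B3LYP-D3(BJ)/def2-SVP, at 298.15 K.

From electronic energy to free energy, the first reaction's barrier in kcal/mol reads 72.7 (electronic energy), 71.5 (zero-point energy added), 70.7 (enthalpy), 84.1 (free energy, harmonic, 1 atm), 82.1 (free energy, low modes after Grimme, 1 M).

For the second reaction, in kcal/mol: 69.4 in electronic energy, 70.8 with zero-point energy, 69.5 as an enthalpy, 84.8 as a free energy (harmonic, 1 atm), 82.5 as a free energy (low modes after Grimme, 1 M).

Moving the standard state from 1 atm to 1 M lowers both free-energy barriers by 1.9 kcal/mol at 298.15 K (RT ln 24.46): in each reaction two molecules become one saddle point. Apart from the standard state, the last step moves the first reaction's barrier by -0.1 and the second's by -0.4 kcal/mol: the low modes' treatment after Grimme.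

The first reaction's barrier is the higher by 3.3 kcal/mol in electronic energy; in free energy (low modes after Grimme, 1 M) no more than 1.0 kcal/mol lies between the two. Step by step, the first reaction's barrier less the second's changes by -2.6 with zero-point energy, by +0.5 on the way to enthalpy, by -1.9 on the way to free energy and by +0.3 kcal/mol in the last step: together -3.7 kcal/mol, from +3.3 kcal/mol in electronic energy to -0.4 kcal/mol in free energy (low modes after Grimme, 1 M); a plus raises the first reaction's barrier against the second's. Of the four steps zero-point energy moves the gap most; among pairs of this kind (a hydrogen at the changing bonds in one reaction alone; both from two molecules to one) chosen as this one is, computed alike, in which one step leads at all, it is that step in 57 of every 100. With zero-point energy the first reaction's barrier changes by -1.2 and the second reaction's by +1.4 kcal/mol: the lower step is the first reaction's.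

C7-H7 sits at the imine carbon of ethanimine, beside the methyl group on that carbon. Counted off the drawings, the first reaction has nine bonds to hydrogen at its start and the second ten. The first reaction has nine modes above 2,500 cm-1 in the two separate molecules and eight at the saddle point; the second has ten and ten; in both the first count equals the number of bonds to hydrogen atoms; in the first reaction one bond to hydrogen breaks, C7-H7, and one such mode is missing at the saddle point; in the second reaction none breaks and none is missing. The first reaction's zero-point step has -3.8 from the modes above 2,500 cm-1 and +2.6 kcal/mol from all other modes together, the second's -0.4 and +1.8 kcal/mol: the part of the modes above 2,500 cm-1 is the lower in the first reaction. As in 67 of 100 pairs of this kind, the reaction with a hydrogen among the atoms whose bonds form or break has the lower zero-point step; this share is counted over all pairs of the kind, and asks only which zero-point step is the lower. In the first reaction one stretch of a bond to hydrogen, a mode above 2,500 cm-1, is there in the two separate molecules and not at the saddle point: that of the bond that breaks; its zero-point energy comes off the barrier; of the gap of 3.4 kcal/mol that the modes above 2,500 cm-1 put between the two zero-point steps, all other modes together close 0.8 kcal/mol again.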